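In the reaction `C[C@H:3]1[CH:1]=[C:8](C(=O)C(F)(F)F)[CH2:2][C:7](=O)[O:5]1>>C/[CH:3]=[CH:1]/[C:8](C(=O)C(F)(F)F)=[CH2:2].O=[C:7]=[O:5]`, a methyl group and a hydrogen sit on C3, which is bonded to the ring oxygen O5; a trifluoroacetyl group sits on C8, and the methylene carbon C2 is bonded to the ring carbonyl carbon C7. The step drawn here, read from left to right, is a retro-hetero-Diels-Alder loss of carbon dioxide from a 3,6-dihydro-2-pyranone to a diene. The reactant `C[C@H:3]1[CH:1]=[C:8](C(=O)C(F)(F)F)[CH2:2][C:7](=O)[O:5]1` is a six-membered ring of five carbons and one oxygen, with C1 and C8 joined by its one carbon-carbon double bond, and C3 is its one stereocentre. The product side holds two molecules, the diene `[CH2:2]=[C:8](/[CH:1]=[CH:3]/C)C(=O)C(F)(F)F` and carbon dioxide `O=[C:7]=[O:5]`. Two ring bonds break, C2-C7 and C3-O5, and the ring opens into these two molecules. No atoms that stand apart in the reactant are joined on the product side. C2-C8 rises to a double bond, with C2 as the methylene end of the diene. C1-C3 rises to a double bond, drawn trans, with the methyl group at the other end of the diene, and the stereocentre at C3 is gone. C8-C1 drops to a single bond, which links the two new double bonds. O5-C7 rises to a double bond, and C7 carries O5 and its carbonyl oxygen in carbon dioxide. In this class one molecule becomes two; for both reaction energies the reactant side's energy is taken off the product side's: a difference between the separate, relaxed molecules of the two sides; energies, geometries and harmonic frequencies alike come from B3LYP-D3(BJ)/def2-SVP, gas phase. For this step the calculation gives a reaction energy of 7.2 kcal/mol in electronic energy and of 3.5 kcal/mol with zero-point energy: its correction is -3.7 kcal/mol. Every vibration keeps some energy even at absolute zero, its zero-point energy; one molecule ends as two, so some vibrations have turned into free motion, and the product side holds less zero-point energy. Class aside, over 8,144 computed steps in which one molecule becomes two, none larger than 24 non-hydrogen atoms, around a median of -3.8 kcal/mol, four in five of the corrections lie from -5.0 kcal/mol to -2.4 kcal/mol; a step of an unknown class can go by this: take 3.8 kcal/mol off its electronic reaction energy, give or take 1.4 kcal/mol. -3.6 kcal/mol is the median correction of 492 counted steps of this one class; four in five of them lie from -3.9 kcal/mol to -3.3 kcal/mol; this step's own correction lies inside that range. The finer rule puts the reaction energy with zero-point energy of a further step of the class at its electronic reaction energy less 3.6 kcal/mol, margin 0.3 kcal/mol, as far as that range reaches from the median; what the margin covers is the correction's spread, not the error of a reaction energy. Worked on this step, the rule by the count of molecules gives 3.4 kcal/mol; computed: 3.5 kcal/mol; 0.1 kcal/mol apart, inside the count's margin of 1.4 kcal/mol. By the class's rule the estimate is 7.2 kcal/mol less 3.6 kcal/mol, or 3.6 kcal/mol: a gap of 0.1 kcal/mol to the computed 3.5 kcal/mol, inside that rule's margin of 0.3 kcal/mol; on this step neither rule is the closer.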